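Which groups sit on or next to the reacting atoms in `FC(F)(F)O[C:2]1=[CH:9][C:6](=[O:8])[C:7](=[O:1])[O:4]1>>FC(F)(F)O[C:2]([CH:9]=[C:6]=[O:8])=[O:4].[C-:7]#[O+:1]`? On the left stands a five-membered ring of C2, C9, C6, C7 and O4. C2 carries the trifluoromethoxy group through that group's oxygen, is bound to the ring oxygen O4, and is joined by a double bond to C9. C9 holds the one hydrogen of the molecule. C6 carries the ketone oxygen O8, C7 carries the carbonyl oxygen O1, and C6 and C7 are bonded to each other. C7 is also bound to O4, which makes it the carbonyl carbon of a cyclic ester.

As drawn, from left to right, this step is a loss of carbon monoxide from a furan-2,3-dione to an alpha-oxoketene.

Which bonds break? Two bonds break, O4-C7 and C7-C6. Both belong to C7, the ring carbon that carries O1, and between them they are the two ring bonds of that atom.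

What becomes of C7? It leaves with O1 and with no other atom, as carbon monoxide. The link between these two atoms is drawn double on the left and triple on the right, and as drawn C7 now bears a formal negative charge and O1 a formal positive one.

What becomes of the other four ring atoms? They stay linked as an open chain that runs from O4 through C2 and C9 to C6. O4-C2 rises to a double bond, and O4 becomes the carbonyl oxygen on C2. C9-C2 drops to a single bond. C6-C9 rises to a double bond, and C6 keeps O8, which gives the ketene unit running from C9 through C6 to O8.

Does a bond appear between atoms that stood apart on the left? None does: every change besides the two breaks falls on a pair of atoms already bonded.

What stays as it was? C2 keeps the trifluoromethoxy group and C9 keeps its hydrogen, so the product carries on C2 the same group that the ring carried there.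

Counted from the minimum at the reactant end of the path, the energies are electronic, at B3LYP-D3(BJ)/def2-SVP in the gas phase; how far a bond has come is measured by the share made of its change in Wiberg bond order from end to end of the path. 14.9 kcal/mol is the barrier, +3.2 kcal/mol the reaction energy. At the saddle point O4-C7 measures 2.13 Å (bond order 0.20) and C7-C6 measures 1.90 Å (bond order 0.49).

At the saddle point the two breaking bonds have come 61% of their way on the mean; its class, 158 steps computed alike, has a median of 69%, with eight of ten from 65% to 74%: this step lies under the lower end of that span. Cut in two at their median reaction energy, +18.8 kcal/mol, these steps part so: the less uphill half has its saddle points at a median of 67%, the other half at 72%: in this class the bonds have come less far at the saddle points of the less uphill steps; this step is of the less uphill half. Three classes, computed alike and ordered by their median reaction energies, each with that median and, behind it, the median of how far the bonds have come at its saddle points: a 1,3-dipolar cycloaddition of a nitrile oxide to an alkyne, 118 steps: -76.2 kcal/mol, 18%; a loss of carbon dioxide from a beta-lactone ([2+2] cycloreversion to an alkene), 142 steps: -14.7 kcal/mol, 59%; this step's class, 158 steps: +18.8 kcal/mol, 69%.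

In 78 of every 100 steps of this step's class the bond that stands in O4-C7's place is further along at the saddle point than the one in C7-C6's, in 0 the other way round; in 22 the two are level or no call can be made; in this step O4-C7 is the further along. In this step's class the bonds have come within 5 points of the class's median in eight of ten or more of the steps: so much to allow for on a next step of the class; less far the less uphill that next step is. B3LYP-D3(BJ)/def2-SVP puts this step's reaction energy too high: on the same geometries ωB97M-V/def2-TZVP gives -3.2 kcal/mol. In electronic energy the path therefore ends below its start, not above. At ωB97M-V/def2-TZVP the median reaction energy for this step's class would be about +12 kcal/mol in place of +18.8 kcal/mol.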